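The forecaster thought at once of a ring closure between a three-atom unit and a terminal alkene. The drawn structures allow that reading: partner A is `[CH2:3]=[N+:9](C)[N-:1]C(C)=O`, which bears N1, C3 and N9, and partner B is `[CH2:7]=[CH:6]CC#N`, which bears C6 and C7. In partner A the methylene carbon C3 is double-bonded to the cationic N9, which carries a methyl group and is joined to the anionic N1, and N1 in turn bears an acetyl group. In partner B the double bond C6-C7 ends the chain, and a methylene group separates C6 from the cyano group. Two bonds form, C3-C6 and N1-C7, and the product `CC(=O)[N:1]1[CH2:7][C@H:6](CC#N)[CH2:3][N:9]1C` contains a five-membered ring with the cyanomethyl group on C6.

On the barrier, the forecaster reasoned that the cyano group, standing one methylene away from the alkene, would exert only a weak pull. It reasoned that no strong pairing between the two molecules would therefore be available to ease the approach. The forecaster argued further that the acetyl group on N1 should spread the negative charge, and that this should make the three-atom unit less reactive. From both considerations it expected a barrier of middling height. On geometry, the forecaster assumed that carbon-carbon bonding would run ahead of nitrogen-carbon bonding, so the contact at C3 was expected to be the tighter of the two at the saddle point. The forecaster pictured both contacts as still removed from their final lengths, and it expected an early transition state.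

The optimised saddle point, of exo shape, has a single imaginary frequency of 331i cm-1. Within it the carbon-carbon contact appears as C3-C6 at 2.28 Å at the transition state, against C3-C6 at 1.54 Å at the product end of the path. The blind forecast of 2.25 Å for C3-C6 at the transition state came out 0.03 Å too short, which counts as a hit. The nitrogen-carbon contact appears as N1-C7 at 2.23 Å, and it ends as N1-C7 at 1.46 Å at the product end of the path. For this second distance, the blind forecast of 2.40 Å for N1-C7 at the transition state came out 0.17 Å too long.

How far the bonding has come is a separate matter from the distances, and a convention is needed for it: bond orders are Wiberg bond orders in the IAO basis and charges are IAO charges, at B3LYP-D3(BJ)/def2-SVP. By that count, C3-C6 stands at 33% of its change in bond order at the transition state, and N1-C7 stands at 31% of its change in bond order. The bonds already present in the partners show a bond order of 1.42 for C3-N9 and a bond order of 1.58 for C6-C7. As to the place of the saddle point on the path, the blind forecast that the transition state would be early holds: the saddle point is early.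

The energies remain, and they too need a convention: barriers are counted from the separated molecules; unless something else is named they are given in electronic energy, in the gas phase, at ωB97M-V/def2-TZVP//B3LYP-D3(BJ)/def2-SVP. At the level of the geometry optimisation, the 13.8 kcal/mol of electronic energy to distort partner A, the 8.0 kcal/mol of electronic energy to distort partner B and the electronic interaction energy of -15.7 kcal/mol between them add up to the barrier of 6.1 kcal/mol in electronic energy above the separated molecules at B3LYP-D3(BJ)/def2-SVP in the gas phase. The overall change is a reaction energy in electronic energy between the separate, relaxed molecules of the two sides at ωB97M-V/def2-TZVP//B3LYP-D3(BJ)/def2-SVP in the gas phase that comes to -48.8 kcal/mol. The refined single-point energies yield a barrier of 11.6 kcal/mol in electronic energy above the separated molecules at ωB97M-V/def2-TZVP//B3LYP-D3(BJ)/def2-SVP in the gas phase. Regarding that height, the blind forecast of 17.0 kcal/mol for the barrier in electronic energy above the separated molecules at ωB97M-V/def2-TZVP//B3LYP-D3(BJ)/def2-SVP in the gas phase came out 5.4 kcal/mol too high.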